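Student: Which bonds change in this step, and what can I carry from it to a further step of its class?

Tutor: Begin with the groups on the reacting atoms in the drawing, `[CH2:1]=[O+:8][O-:3].c1coc([CH:2]=[CH2:5])c1>>c1coc([C@H:2]2[O:3][O:8][CH2:1][CH2:5]2)c1`. C2 bears one hydrogen and a furan ring, attached through the ring carbon next to the ring oxygen. C5, the other end of the double bond, is a methylene end, and C1 in the other molecule is a methylene end too. As drawn, from left to right, this step is a 1,3-dipolar cycloaddition of a carbonyl oxide to an alkene. On the left stand two molecules. The carbonyl oxide is a chain of C1, O8 and O3, with a double bond between C1 and O8, a formal positive charge on O8 and a formal negative charge on O3. The alkene is the furan ring with its two-carbon vinyl group. On the right stands one neutral molecule with no formal charges. It holds a saturated five-membered ring of three carbons and two adjacent oxygens, and the furan ring is that ring's one substituent. C1-C5 is a new bond between the two methylene carbons, and O3-C2 is a new bond from the end oxygen to the carbon bearing the furan ring. No bond is gone outright: C1-O8 drops to a single bond, and so does C5-C2. C2 now carries four different substituents and is drawn as a single stereocentre. The comparison is of electronic energies in the gas phase; a reaction energy is the difference between the separate, relaxed molecules of the two sides; both levels are run on one set of geometries, from B3LYP-D3(BJ)/def2-SVP. For this step the calculation gives a reaction energy of -62.8 kcal/mol at B3LYP-D3(BJ)/def2-SVP and of -56.7 kcal/mol at B3LYP-D3(BJ)/def2-TZVP, a shift of +6.1 kcal/mol. For this class (241 counted steps), the same change of level shifts the reaction energy by +7.1 kcal/mol in the median, by +6.5 kcal/mol to +8.1 kcal/mol in eight of ten; this step is among those counted and lies under that span. For a further step of this class, its reaction energy at B3LYP-D3(BJ)/def2-SVP plus 7.1 kcal/mol stands for the one at B3LYP-D3(BJ)/def2-TZVP, usually to within 1.0 kcal/mol (how far that span reaches from its median); the margin tells how well the one level can stand in for the other in this class, not how accurate either is. Worked on this step, -62.8 kcal/mol plus 7.1 kcal/mol makes -55.7 kcal/mol; the calculation at B3LYP-D3(BJ)/def2-TZVP has -56.7 kcal/mol; the two values lie 1.0 kcal/mol apart, inside the margin; since the margin is the span's longer side, a step beyond the end nearer the median can still lie inside it.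

How often such an estimate holds was counted on some computed cases of the class; for further cases it may hold less often.

With the geometries unchanged, a better level, ωB97M-V/def2-TZVP, gives this step a reaction energy of -68.1 kcal/mol.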